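`C[Se@:6](=[O:7])[C:4](C)(C(C(F)F)C(F)F)[CH3:8]`

A: On Se6 sit a methyl group and O7, and Se6 is bonded to C4, as drawn in `C[Se@:6](=[O:7])[C:4](C)(C(C(F)F)C(F)F)[CH3:8]>>C[Se:6][OH:7].C[C:4](C(C(F)F)C(F)F)=[CH2:8]`. C4 also bears two methyl groups, one of them C8, and a carbon that carries two difluoromethyl groups. H8 sits on C8.

B: What do the two sides ask of the bonds?

A: H8-O7 forms, H8-C8 breaks and C4-Se6 breaks, while C8-C4 rises to a double bond.

The step drawn here, read from left to right, is a selenoxide syn elimination.

B: What would one expect from the structures alone?

A: The forecaster reasoned that H8 had no special acidity on C8. The forecaster assumed no extra help for its transfer to O7. The fluorines should weaken the basicity of O7 slightly, and that might raise the barrier a little. The forecaster judged this effect to be small at that distance.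

B: And the energy of the whole step?

A: The forecaster reasoned that one molecule becoming two, with the selenium-oxygen double bond turning single, would come out close to thermoneutral. The new disubstituted alkene should tilt the balance mildly downhill.

B: How high is the climb, then?

A: Here the level is ωB97M-V/def2-TZVP//B3LYP-D3(BJ)/def2-SVP in the gas phase, energies are told in electronic energy and a barrier is measured from the reactant at its lowest located minimum, save where something else is named. On that footing the calculation gives a barrier that comes to 24.7 kcal/mol above the reactant at its lowest located minimum, in electronic energy at ωB97M-V/def2-TZVP//B3LYP-D3(BJ)/def2-SVP in the gas phase. The blind forecast of 22.0 kcal/mol for the barrier in electronic energy above the reactant at its lowest located minimum at ωB97M-V/def2-TZVP//B3LYP-D3(BJ)/def2-SVP in the gas phase was 2.7 kcal/mol too low.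

B: Is there a second starting point?

A: The path itself supplies one, with a barrier that comes to 22.9 kcal/mol above the minimum at the reactant end of the path, in electronic energy at ωB97M-V/def2-TZVP//B3LYP-D3(BJ)/def2-SVP in the gas phase.

B: What happens on the same geometries with other functionals?

A: With the saddle point and the minima on both sides kept as optimised at B3LYP-D3(BJ)/def2-SVP, the barrier in electronic energy above the reactant at its lowest located minimum in the gas phase comes to 17.0 kcal/mol at B3LYP-D3(BJ)/def2-SVP, 18.5 kcal/mol at B3LYP/6-31G(d), 23.8 kcal/mol at M06-2X/def2-TZVP, 22.5 kcal/mol at ωB97X-D/def2-SVP and 24.7 kcal/mol at ωB97M-V/def2-TZVP.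

B: Set each against the level of the geometry.

A: Going from B3LYP-D3(BJ)/def2-SVP to B3LYP/6-31G(d)//B3LYP-D3(BJ)/def2-SVP, in electronic energy in the gas phase, raises the barrier, counted from the reactant at its lowest located minimum, by 1.5 kcal/mol. Next, going from B3LYP-D3(BJ)/def2-SVP to M06-2X/def2-TZVP//B3LYP-D3(BJ)/def2-SVP, in electronic energy in the gas phase, raises the barrier, counted from the reactant at its lowest located minimum, by 6.8 kcal/mol. For the third, going from B3LYP-D3(BJ)/def2-SVP to ωB97X-D/def2-SVP//B3LYP-D3(BJ)/def2-SVP, in electronic energy in the gas phase, raises the barrier, counted from the reactant at its lowest located minimum, by 5.5 kcal/mol.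

B: Where does the step lead?

A: The path ends with a reaction energy that comes to -9.0 kcal/mol between the minima at the two ends of the path, in electronic energy at ωB97M-V/def2-TZVP//B3LYP-D3(BJ)/def2-SVP in the gas phase. The calculation also has a reaction energy that comes to -11.6 kcal/mol between the minima at the two ends of the path, in electronic energy at B3LYP-D3(BJ)/def2-SVP in the gas phase. The two sides, apart, show a reaction energy that comes to -1.6 kcal/mol between the separate, relaxed molecules of the two sides, in electronic energy at ωB97M-V/def2-TZVP//B3LYP-D3(BJ)/def2-SVP in the gas phase. The blind forecast of -4.0 kcal/mol for the reaction energy in electronic energy between the separate, relaxed molecules of the two sides at ωB97M-V/def2-TZVP//B3LYP-D3(BJ)/def2-SVP in the gas phase was 2.4 kcal/mol too low.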